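Let us begin with what the forecaster has in front of it: the structures, the bonds that change, the level and the medium, and no number of any kind from the calculation. It has no energy, no distance and no charge. We write on the board what it sees, the reaction as drawn: `CC(=O)[CH:3]=[N+:9]=[N-:2].c1coc([C:7]#[CH:4])c1>>CC(=O)[C@H:3]1[N:9]=[N:2][CH:4]=[C:7]1c1ccco1`. As drawn, from left to right, this step is a 1,3-dipolar cycloaddition of a diazo compound to an alkyne. Partner A is `CC(=O)[CH:3]=[N+:9]=[N-:2]`, which bears N2, C3 and N9, and partner B is `[CH:4]#[C:7]c1ccco1`, which bears C4 and C7.

Let us read the drawing slowly. An acetyl group stands on C3, at one end of the chain C3, N9, N2. On the alkyne, a furan ring stands on C7, and C4 is the terminal carbon with its hydrogen. Two bonds form, C3-C7 and N2-C4. Count the atoms of the new ring on the board: C3, N9, N2, C4 and C7, five in all. In the drawing C3-N9 drops to a single bond, and the triple bond C7-C4 becomes a double bond. The acetyl group and the furan ring end up on neighbouring ring atoms, C3 and C7.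

The forecaster reasoned that the acetyl group on C3 would draw density away from partner A. It expected the furan ring on C7 to push density toward C4. The forecaster thought C3 should prefer to bond to C4. It reasoned that the drawn pairing of C3 with C7 would fight the orbital coefficients, and it expected a somewhat elevated barrier for that reason. It guessed one figure for that barrier above the complex of the two partners. The forecaster reasoned that C3 would be the most reactive end of the dipole. It expected C3-C7 to form ahead of N2-C4. It guessed a distance for each at the transition state and expected C3-C7 to be the shorter. The forecaster pictured a transition state of central character on the way to the ring.

Now we leave that reasoning and take the calculation one item at a time. Let us fix the ground: here the level is ωB97M-V/def2-TZVP//B3LYP-D3(BJ)/def2-SVP in the gas phase, energies are told in electronic energy and a barrier is measured from the complex of the two partners, save where something else is named. What does the path look like from end to end? The path runs in one stage. The saddle point on it carries a single imaginary frequency of 474i cm-1.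

How high is the climb from the complex? The calculation arrives at a barrier of 23.5 kcal/mol at ωB97M-V/def2-TZVP//B3LYP-D3(BJ)/def2-SVP in the gas phase, in electronic energy, above the complex of the two partners. The blind forecast of 21.0 kcal/mol for the barrier in electronic energy above the complex of the two partners at ωB97M-V/def2-TZVP//B3LYP-D3(BJ)/def2-SVP in the gas phase turned out 2.5 kcal/mol too low. Beyond the saddle point lies the ring, with a reaction energy of -44.3 kcal/mol at ωB97M-V/def2-TZVP//B3LYP-D3(BJ)/def2-SVP in the gas phase, in electronic energy, between the minima at the two ends of the path.

Now we go back up to the saddle point and put the distances on the board. The optimised structure has a C3-C7 distance of 2.28 Å at the transition state. The forecast of 2.20 Å for C3-C7 turned out 0.08 Å too short, which counts as a hit. Across the ring from it we find an N2-C4 distance of 2.17 Å. The forecast of 2.45 Å for N2-C4 turned out 0.28 Å too long. The guess that C3-C7 would be the shorter of the two does not hold. For scale, the finished ring has a C3-C7 distance of 1.50 Å at the product end of the path and an N2-C4 distance of 1.41 Å.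

Distances alone leave us short of a full view of the saddle point, and we want bonding and charge as well. Here bond orders are Wiberg bond orders in the IAO basis and charges are IAO charges, at B3LYP-D3(BJ)/def2-SVP. The bond order of C3-C7 at the transition state, 0.29, and that of N2-C4, 0.33, are about the same. Among the bonds already present in the partners we read a bond order of 1.27 for C3-N9 at the transition state, a bond order of 2.42 for C7-C4 and a bond order of 2.27 for N9-N2. What about the charge on the two fragments? Partner A has given up 0.07 e of charge at the transition state, and partner B has taken up 0.07 e of charge at the transition state. On the atom bearing the acetyl group we see a charge of -0.27 e on C3 at the reactant end of the path and then a charge of -0.17 e on C3 at the transition state.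

What does the motion over the saddle point do? C3-C7 makes up 55% of the stretching of the two forming bonds in the imaginary mode, and N2-C4 makes up 45% of the stretching of the two forming bonds in the imaginary mode. That leaves the question of how far along the path the saddle point lies. C3-C7 has covered 29% of the way to its product bond order at the transition state, and N2-C4 has covered 28% of the way to its product bond order. On average the two forming bonds stand at 28% of their change in bond order. As to the look of this saddle point, the blind forecast that the transition state would be central does not hold: the transition state is early.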